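Notes to self, bonds up front. The first reaction is `O=C1N[CH2:9][CH2:3][NH:10]1>>O=C(N[CH3:9])[NH+:10]=[CH-:3]`. One bond forms and two break: C9-H3 forms, C3-H3 breaks, C9-C3 breaks. C3-N10 rises to a double bond. The second reaction is `C[c:1]1o[n:7][c:8](O)[c:11]1C>>C[C:1]12O[N:7]1[C:8](O)=[C:11]2C`. One bond, C1-N7, forms. Nothing in that skeleton is cut. With the ring written in alternating bonds, C1-C11 drops to a single bond, C8-C11 rises to a double bond and C8-N7 drops to a single bond.

Now what the molecules are. The starting molecule `O=C1N[CH2:9][CH2:3][NH:10]1` is a cyclic urea. It is a five-membered ring in which a carbonyl carbon sits between two nitrogens, each nitrogen carries one hydrogen, and two methylene groups close the loop. C9 and C3 are those two methylenes, bonded to each other. N10 is the nitrogen next to C3, and H3 is one of the two hydrogens on C3. H3 leaves C3 and lands on the neighbour C9, and the link between the two carbons goes. At the end C9 is a methyl group on the other urea nitrogen, the ring is gone, and the chain `[CH-:3]=[NH+:10]C(=O)N[CH3:9]` keeps the carbonyl between its two nitrogens. C3 is left with one hydrogen and a formal negative charge, doubly bonded to N10. N10 keeps its hydrogen and carries a formal positive charge. Neither charge was there at the start.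

The starting molecule `C[c:1]1o[n:7][c:8](O)[c:11]1C` is an isoxazole. It is a five-membered ring with oxygen and nitrogen side by side and three carbons. C1 is the carbon next to the ring oxygen and bears a methyl group. C11, its carbon neighbour, bears the other methyl group. C8 bears a hydroxyl group and lies between C11 and N7, and N7 is tied to the ring oxygen. C1 and N7 both flank the ring oxygen; the new bond joins them across it. The product `CC1=C(O)N2OC12C` is bicyclic. A three-membered ring of carbon, oxygen and nitrogen shares an edge with a four-membered ring of three carbons and one nitrogen. Both methyl groups and the hydroxyl group stay on the carbons that bore them, and every hydrogen stays on its atom. The drawing carries no formal charge on either side.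

Alike, off the drawings: each starting molecule is a single five-membered ring with three carbons and two heteroatoms, each reaction is an isomerisation, and each has a carbon-nitrogen bond among the bonds that change. Unlike: the cyclic urea has single bonds all round its ring and a carbonyl oxygen outside it, while the isoxazole has an oxygen in the ring, ring double bonds and a hydroxyl oxygen outside. One ring opens to a chain; the other gets a cross-link and becomes two fused rings. One product carries a pair of formal charges; the other is drawn neutral. One reaction cuts a carbon-carbon bond and relocates a hydrogen; the other cuts nothing and relocates nothing. The urea has six heavy atoms, the isoxazole eight. The list of differences is long. Sorting the pair by what goes in, what comes out and whether hydrogen takes part, one or more of the bonds that form or break in the first reaction end at a hydrogen atom, in the second reaction none does; both start from one molecule and end as one.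

The level is ωB97M-V/def2-TZVP on geometries from B3LYP-D3(BJ)/def2-SVP in the gas phase throughout; each barrier is counted from the minimum at the reactant end of the path. A frequency calculation at B3LYP-D3(BJ)/def2-SVP gives the zero-point and thermal terms; the temperature is 298.15 K. From electronic energy to free energy, the first reaction's barrier in kcal/mol reads 90.1 (electronic energy), 85.5 (zero-point energy added), 85.7 (enthalpy), 84.9 (free energy, harmonic, 1 atm), 85.0 (free energy, low modes after Grimme, 1 M). For the second reaction, in kcal/mol: 89.7 in electronic energy, 86.5 with zero-point energy, 86.7 as an enthalpy, 86.1 as a free energy (harmonic, 1 atm), 86.1 as a free energy (low modes after Grimme, 1 M). From 1 atm to 1 M neither free-energy barrier moves: in each reaction one species becomes one saddle point. What is left of the last step once the standard state is set aside, about 0.0 in the first reaction and about +0.1 kcal/mol in the second, is the low modes' treatment after Grimme.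

With the cyclic urea and the isoxazole side by side, in electronic energy the two barriers lie within 1.0 kcal/mol of each other; in free energy (low modes after Grimme, 1 M) the second reaction's is the higher by 1.1 kcal/mol. One drawing moves a hydrogen, the other leaves every hydrogen where it is: adding zero-point energy moves the first reaction's barrier by -4.6 and the second reaction's by -3.2 kcal/mol: the first reaction's step is the lower by 1.4 kcal/mol. Counted off the drawings, the cyclic urea has six bonds to hydrogen (four on carbon, two on nitrogen) and the isoxazole seven (six on the methyl carbons, one on the hydroxyl oxygen), and above 2,500 cm-1 the first reaction has six modes in the reactant and five at the saddle point, the second seven and seven; in both the first count equals the number of bonds to hydrogen atoms. C3-H3 is the bond to hydrogen that breaks in the cyclic urea, and the modes above 2,500 cm-1 move the first reaction's barrier by -4.4 and the second's by -0.2 kcal/mol: the first reaction's part is the lower by 4.2 kcal/mol; all other modes together move the first's by -0.2 and the second's by -3.0 kcal/mol. For the hydrogen shift beside the ring closure, as in 79 of 100 pairs of this kind, the reaction with a hydrogen among the atoms whose bonds form or break has the lower zero-point step. In the first reaction the bond to hydrogen that is being broken has lost its stiff stretch at the saddle point: that motion has become the way over the barrier; half a quantum of a stretch near 3,000 cm-1, some 4 kcal/mol, is no longer there to be paid. Ring opening of the cyclic urea next: the first reaction's zero-point step, -4.6 kcal/mol, lies between the first and the last tenth of the 830 reactions from one molecule, where a hydrogen goes from carbon to carbon: median -3.7, first and last tenth -5.2 and -2.7 kcal/mol. The isoxazole closure has a comparison group of its own: among the 5,257 reactions from one molecule with no hydrogen among the atoms whose bonds form or break the zero-point step has a median of -1.9 and its first and last tenth at -3.3 and -0.8 kcal/mol: the second reaction's, -3.2 kcal/mol, lies between these two tenths.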